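I begin with the structures alone and with no number in hand. The forecaster thought of a cycloaddition in which an azide closes onto an alkene in one go. It reasoned that nothing has to break, and it expected a step that releases energy. The forecaster argued that the cyano group next to the azide pulls electrons and should make the azide the electron-seeking partner. It thought the cyclopropyl group would push electrons into the alkene. The forecaster concluded that this pairing should keep the barrier moderate. It judged the orientation to be the electronically poorer one, but it expected an easier approach of the substituted nitrogen to the bare methylene end. The forecaster assumed that these two effects would partly cancel. For the geometry, the forecaster reasoned that the terminal nitrogen would normally run in front, but that it would have to reach the substituted carbon here. It expected two forming bonds of nearly equal length, with the one from the terminal nitrogen slightly the shorter. The forecaster pictured low bond orders at such distances, and it guessed a central transition state.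

Now I go through it myself, step by step. I name the players: partner A is `N#CC[N:5]=[N+:1]=[N-:3]`, which bears N1, N3 and N5, and partner B is `[CH2:8]=[CH:2]C1CC1`, which bears C2 and C8. I read the drawing. N5 carries the cyanomethyl group. C2 carries the cyclopropyl ring. C8 is the methylene end. N5-C8 forms. N3-C2 forms. The reacting atoms N5, N1, N3, C2 and C8 make a ring of five atoms at the saddle point. The product is `N#CCN1C[C@H](C2CC2)N=N1`.

I start with geometry. How close is the substituted nitrogen to the methylene end? The optimised saddle point has N5-C8 at 2.15 Å at the transition state. On that distance, the forecast of 2.28 Å for N5-C8 is 0.13 Å longer than the calculated value and counts as a hit. I move to the other contact. Here the structure shows N3-C2 at 2.19 Å. The forecast of 2.22 Å for N3-C2 is 0.03 Å longer than the calculated value and counts as a hit. I set the two side by side: N5-C8 at the transition state, 2.15 Å, is shorter than N3-C2, 2.19 Å.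

Next I need an energy, and I fix the convention: barriers are counted from the separated molecules; unless something else is named they are given in electronic energy, in the gas phase, at ωB97M-V/def2-TZVP//B3LYP-D3(BJ)/def2-SVP. I want to know what the climb is made of. In the calculation, the 21.9 kcal/mol of electronic energy to distort partner A, the 6.4 kcal/mol of electronic energy to distort partner B and the electronic interaction energy of -15.0 kcal/mol between them add up to the barrier of 13.3 kcal/mol in electronic energy above the separated molecules at B3LYP-D3(BJ)/def2-SVP in the gas phase. I note the split between the partners: the electronic distortion energy of partner A at B3LYP-D3(BJ)/def2-SVP in the gas phase, 21.9 kcal/mol, is larger than that of partner B, 6.4 kcal/mol. Now the better energy on the same geometry. The climb comes out as a barrier of 19.3 kcal/mol in electronic energy above the separated molecules at ωB97M-V/def2-TZVP//B3LYP-D3(BJ)/def2-SVP in the gas phase. As for the height, the blind forecast of 20.0 kcal/mol for the barrier in electronic energy above the separated molecules at ωB97M-V/def2-TZVP//B3LYP-D3(BJ)/def2-SVP in the gas phase lies 0.7 kcal/mol over the calculated value and counts as a hit. I also check the other side of the hill and find a reaction energy in electronic energy between the separate, relaxed molecules of the two sides at ωB97M-V/def2-TZVP//B3LYP-D3(BJ)/def2-SVP in the gas phase that comes to -34.1 kcal/mol.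

One question is left: how far along are the bonds at the saddle point? I fix the terms: by bond order is meant the Wiberg bond order in the IAO basis, by charge the IAO charge, at B3LYP-D3(BJ)/def2-SVP. Computed for both contacts, the two forming bonds have made 34% of their change in bond order on average at the transition state. The alkene bond keeps a C8-C2 bond order of 1.54. Concerning the place of the saddle point on the path, the blind forecast that the transition state would be central does not hold: the transition state is early.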